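Looking at `C[Se@@:7]([CH2:3][C:4](c1cccnc1)=[CH2:2])=[O:9]>>C[Se:7][O:9][CH2:2][C:4](c1cccnc1)=[CH2:3]`, the forecaster thought of the selenium atom before anything else. As drawn, from left to right, this step is a [2,3]-sigmatropic rearrangement of an allylic sulfoxide or selenoxide (the Mislow-Evans type).

I read the drawing for myself and commit to it. Se7 carries a methyl group, O9 and C3. C3 is joined to C4. C4 carries the pyridine ring and is double-bonded to C2. On the other side of the arrow, O9 sits between Se7 and C2. So C2-O9 forms and C3-Se7 breaks. C2-C4 drops to a single bond. C4-C3 rises to a double bond. Se7-O9 drops to a single bond. The methyl group stays on Se7 and the pyridine ring stays on C4. At the transition state the reacting atoms form a ring of five atoms: C2, C4, C3, Se7 and O9. That is my bookkeeping, and I will use it for everything below.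

Now the forecaster's line, one step at a time. The forecaster reasoned that selenium was large and polarizable. It reasoned that the bond from selenium to carbon was long and weak. The forecaster concluded that C3-Se7 should stretch easily. The forecaster expected the selenoxide oxygen to be strongly nucleophilic and to help the bond to C2 along. The forecaster expected the step to release energy. From that it judged that the saddle point should be central. At such a saddle point C2-O9 should still be long. C3-Se7 should be stretched well beyond its normal length. The forecaster expected a facile rearrangement, with a barrier that would be passed readily at ambient temperature.

Now I go to the calculation, one item at a time. I start with the bond that closes. The optimised product has a C2-O9 distance of 1.42 Å at the product end of the path. How long is that contact at the saddle point? The computed structure has a C2-O9 distance of 2.10 Å at the transition state. The forecast of 2.10 Å for C2-O9 turned out exactly right, which counts as a hit.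

I turn to the bond that breaks. The calculation starts from a C3-Se7 distance of 2.02 Å at the reactant end of the path. How far has it stretched at the saddle point? I read a C3-Se7 distance of 2.46 Å at the transition state. The forecast of 2.45 Å for C3-Se7 turned out 0.01 Å too short, which counts as a hit.

Lengths alone do not give me the whole shape, so I want bond orders. The bond orders are of Wiberg's kind, in the IAO basis and the charges are IAO charges, at B3LYP-D3(BJ)/def2-SVP. For the two bonds that form and break I note a bond order of 0.34 for C2-O9 at the transition state and a bond order of 0.44 for C3-Se7. The carbon frame carries a bond order of 1.36 for C4-C3 and a bond order of 1.46 for C2-C4. The link between selenium and oxygen stands at a bond order of 1.17 for Se7-O9.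

I check the charges on that same link, end against saddle point. The calculation starts with Se7 with a charge of 1.09 e at the reactant end of the path and O9 with a charge of -0.86 e. At the saddle point I find Se7 with a charge of 0.77 e at the transition state and O9 with a charge of -0.71 e.

How far along is the step? C2-O9 has covered 33% of the way to its product bond order. C3-Se7 has covered 45% of the way to its product bond order. On average the two forming and breaking bonds stand at 39% of their change in bond order. The blind forecast that the transition state would be central does not hold: the saddle point is early.

I ask how the path runs as a whole. Along the path the bonds change in one stage.

The height of the climb comes last. Unless something else is named, an energy here is an electronic energy at ωB97M-V/def2-TZVP on geometries from B3LYP-D3(BJ)/def2-SVP in the gas phase and a barrier is counted from the reactant at its lowest located minimum. I try a change of medium on it. At B3LYP-D3(BJ)/def2-SVP, in electronic energy, a conductor-like polarizable continuum model of acetonitrile in place of the gas phase raises the barrier, counted from the reactant at its lowest located minimum, by 1.7 kcal/mol. At B3LYP-D3(BJ)/def2-SVP, in electronic energy, a conductor-like polarizable continuum model of toluene in place of the gas phase moves the barrier, counted from the reactant at its lowest located minimum, by 0.9 kcal/mol: the two values count as about the same. Then I vary the method. With the saddle point and the minima on both sides kept as optimised at B3LYP-D3(BJ)/def2-SVP, the barrier in electronic energy above the reactant at its lowest located minimum in the gas phase comes to 11.1 kcal/mol at B3LYP-D3(BJ)/def2-SVP, 12.0 kcal/mol at B3LYP/6-31G(d), 13.1 kcal/mol at B3LYP-D3(BJ)/def2-TZVP, 19.4 kcal/mol at ωB97X-D/def2-TZVP and 18.0 kcal/mol at ωB97M-V/def2-TZVP. The blind forecast of 16.0 kcal/mol for the barrier in electronic energy above the reactant at its lowest located minimum at ωB97M-V/def2-TZVP//B3LYP-D3(BJ)/def2-SVP in the gas phase turned out 2.0 kcal/mol too low, which counts as a hit.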